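In `C(C(=O)N1[C@H]2[C@H](O[C@@]([C@H]([OH:7])C2)(C#CCCCCC)C)OC1=O)Cl.O=[C:9](C)[n+:1]1ccc(cc1)N(C)C.C(C)(C([O-:2])=O)C>>N1(C(=O)CCl)C(=O)O[C@@H]2[C@H]1C[C@H]([C@@](O2)(C)C#CCCCCC)[O:7][C:9](=O)C.CC(C(=O)[OH:2])C.N(C)(c1cc[n:1]cc1)C`, O7 is a hydroxyl oxygen carrying H7, and it sits on a ring carbon of the substrate next to the quaternary carbon that bears a methyl group and the alkyne chain. The ring that holds the hydroxyl group has six members, with a ring oxygen on the quaternary carbon. The acetyl carbon C9 carries a methyl group and a carbonyl oxygen and is bonded to N1, the positively charged ring nitrogen of the acetyl dimethylaminopyridinium. The dimethylamino group stands opposite N1 in that ring. O2 is a carboxylate oxygen of the isobutyrate, which bears the negative charge. O7-C9 forms, H7-O2 forms, C9-N1 breaks and O7-H7 breaks. The drawing shows an acyl transfer from an acyl pyridinium ion to an alcohol, with a carboxylate taking the proton.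

The forecaster saw the drawings, the changing bonds, the method and what was asked, and no number. The forecaster expected a tight ion pair of carboxylate and acyl pyridinium. The forecaster reasoned that this binding would be partly given up as the alcohol moved toward the carbonyl. That loss should add to the barrier. The forecaster argued that neutralising the charges should drive the process strongly. A very good leaving group on a highly electrophilic carbon should help too. The neighbouring quaternary centre should hinder approach moderately. The forecaster judged that the ring oxygen would make O7 slightly less nucleophilic. The forecaster concluded that these effects should balance in one estimate of the barrier.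

The forecaster reasoned that the carboxylate would be a far stronger base than the neutral alcohol. It expected H7 to be largely on its way to O2 at the saddle point, with an attacking oxygen like an alkoxide. H7-O2 should be only a little longer than a normal hydroxyl bond. The forecaster expected C9-N1 to stretch beyond its normal length, since C9 would be becoming tetrahedral and the pyridine would be a good leaving group. That bond should remain unbroken at the transition state.

The computed geometry has C9-N1 of length 1.47 Å at the path's start and an O7-H7 distance of 1.00 Å at the reactant end of the path. The saddle point shows an O7-C9 separation of 2.19 Å and H7-O2 at 1.05 Å and C9-N1 at 1.50 Å and O7-H7 at 1.47 Å. For the proton on O2, the guess of 1.12 Å for H7-O2 was 0.07 Å too long. The forecast of 1.75 Å for C9-N1 ended up 0.25 Å too long. The calculation places an O7-C9 distance of 1.36 Å at the product end of the path, alongside an H7-O2 distance of 0.98 Å at the product end.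

In what comes next, GFN2-xTB supplied the Wiberg bond orders. Around O7 the optimised structure shows O7-C9 with a bond order of 0.22 at the transition state and O7-H7 with a bond order of 0.17. N1 and O2 carry C9-N1 with a bond order of 0.87 and H7-O2 with a bond order of 0.67.

How large is the barrier? Barriers are counted from the minimum on the reactant side, in gas-phase electronic energy; in that minimum the molecules form one complex. The energies and coordinates come from the neural network potential OrbMol v2. The potential imitates ωB97M-V with def2-TZVPD. A small network taught on like steps at the potential's target DFT level adjusted the electronic energies and left the geometries unchanged. The calculation yields a barrier that comes to 12.2 kcal/mol. The blind guess of 12.0 kcal/mol for the barrier lay 0.2 kcal/mol too low. The energy balance of the step is a -9.6 kcal/mol reaction energy from one end of the path to the other, with the products together as one complex. The start is one located arrangement of the partners, in one conformer, which need not be the lowest. Zero-point energy is left out of the electronic energies, and a hydrogen moves in this step. At the end of this path the pyridine has left the carbon; a shallow tetrahedral adduct on the way is not ruled out at the reference level.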